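Which bonds get made and which get broken, by atom label, in `CC(C)(C)[N+:9](=[CH2:4])[O-:2].OC[C:7]#[CH:8]>>CC(C)(C)[N:9]1[CH2:4][CH:8]=[C:7](CO)[O:2]1`? As drawn, from left to right, this step is a 1,3-dipolar cycloaddition of a nitrone to an alkyne. New on the product side are two bonds, C4-C8 and O2-C7, each joining an atom of one molecule to an atom of the other. No atom pair comes apart entirely. C4-N9 drops to a single bond, and C8-C7, a triple bond on the left, is a double bond on the right. On the left stands the nitrone: C4 is a methylene end, double-bonded to N9; N9 carries a formal plus charge and a tert-butyl group; O2, singly bonded to N9, carries a formal minus charge. Its partner is propargyl alcohol, a terminal alkyne: C8 holds one hydrogen, and C7 holds the hydroxymethyl group. The methylene end C4 meets the hydrogen-bearing C8, and O2 meets the substituted C7. On the right stands one neutral molecule with a five-membered ring: N9 with its tert-butyl group, methylene C4, C8 with its hydrogen, C7 with the hydroxymethyl group, and O2 closing back onto N9. Both formal charges are gone. One set of geometries, optimised at B3LYP-D3(BJ)/def2-SVP, serves both levels; by reaction energy is meant the difference between the separate, relaxed molecules of the two sides; the comparison is of electronic energies in the gas phase. This step's reaction energy reads -50.4 kcal/mol at M06-2X/def2-TZVP and -52.7 kcal/mol at ωB97M-V/def2-TZVP: the reaction energy shifts by -2.3 kcal/mol. Within the class, over 416 counted steps, the shift has a median of -2.8 kcal/mol, eight of ten from -3.7 kcal/mol to -1.9 kcal/mol; among those counted, this step lies inside that span. On a further step of the class, take 2.8 kcal/mol off the value at M06-2X/def2-TZVP, and the result estimates its reaction energy at ωB97M-V/def2-TZVP, with a margin of 0.9 kcal/mol, that span's farthest reach from its median; such a margin covers the move from one level to the other and says nothing of the error left at the second. This step by the rule: -50.4 kcal/mol less 2.8 kcal/mol comes to -53.2 kcal/mol; the value computed at ωB97M-V/def2-TZVP is -52.7 kcal/mol, a gap of 0.5 kcal/mol, inside the margin.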